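`CC(=O)/[CH:9]=[N+:3](/C)[O-:8].CCO[C:4]#[CH:2]>>CCO[C:4]1=[CH:2][C@H:9](C(C)=O)[N:3](C)[O:8]1`

`CC(=O)/[CH:9]=[N+:3](/C)[O-:8].C1CC1[C:4]#[CH:2]>>CC(=O)[C@@H:9]1[N:3](C)[O:8][C:4](C2CC2)=[CH:2]1`

The two reactions drawn here belong to one class: read from left to right, each is a 1,3-dipolar cycloaddition of a nitrone to an alkyne.

Both reactions start from the same nitrone. Its carbon C9 carries a hydrogen and an acetyl group and is double-bonded to N3; N3 carries a methyl group and O8, with a formal positive charge on N3 and a formal negative charge on O8. The partner in each case is a terminal alkyne: C2 bears a hydrogen, C4 bears the substituent, and a triple bond joins the two. In both reactions two bonds form, C9-C2 and O8-C4, and no bond is drawn as breaking. C9-N3 drops to a single bond, and C2-C4 is a double bond in the product. The one group that is changed is the substituent on C4: an ethoxy group, attached through its oxygen, in the ethoxy member, and a cyclopropyl group, attached through a ring carbon, in the cyclopropyl member. C4 gains the bond to O8, so the changed group sits directly on an atom that gains a bond. Each product is a neutral five-membered ring of O8, N3, C9, C2 and C4, with the methyl group on N3, the acetyl group on C9 and the changed group on C4.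

A gap is called only where it is larger than 1.0 kcal/mol; both members' barriers are counted from the separated molecules; the energies at both levels rest on the geometries optimised at B3LYP-D3(BJ)/def2-SVP; the kind of energy and the medium stay the same throughout: electronic energy, in the gas phase. For the ethoxy member the barrier at B3LYP-D3(BJ)/def2-SVP is 5.7 kcal/mol, for the cyclopropyl member it is 8.3 kcal/mol; between the two lies a gap of 2.6 kcal/mol, the ethoxy member being the lower. At ωB97M-V/def2-TZVP the barrier is 10.6 kcal/mol for the ethoxy member and 11.6 kcal/mol for the cyclopropyl member, a gap of 1.0 kcal/mol: too close to call. Set against B3LYP-D3(BJ)/def2-SVP, ωB97M-V/def2-TZVP moves the ethoxy member's barrier by +4.9 kcal/mol and the cyclopropyl member's by +3.3 kcal/mol; taken as the cyclopropyl member's barrier less the ethoxy member's, the gap is +2.6 kcal/mol at B3LYP-D3(BJ)/def2-SVP and +1.0 kcal/mol at ωB97M-V/def2-TZVP, a move of 1.6 kcal/mol. Among 326 counted pairs that 329 reactions of the class form, the median size of a barrier's move is 4.8 kcal/mol, that of a gap's move 0.5 kcal/mol; 0.9 kcal/mol or less is the move of eight gaps in ten; where the gap is called at B3LYP-D3(BJ)/def2-SVP, in 221 pairs, the order holds at ωB97M-V/def2-TZVP in 181, turns in 1 and is too close to call in 39; this pair is among those counted. With a further pair of the class in view, the estimate of the gap at ωB97M-V/def2-TZVP is the gap at B3LYP-D3(BJ)/def2-SVP, to within 0.9 kcal/mol in eight cases of ten; a barrier by itself moves by 4.8 kcal/mol in the median, at least twice as far as a gap (0.5 kcal/mol); how true either level is lies outside these numbers. This pair's gap moves by 1.6 kcal/mol, beyond the allowance of 0.9 kcal/mol; and the order that is called at B3LYP-D3(BJ)/def2-SVP cannot be called at ωB97M-V/def2-TZVP.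

How often such an estimate holds was counted on some computed cases of the class; for further cases it may hold less often.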